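In `CCOC(=O)/[CH:4]=[CH:1]/C.C[C:9](=[O:6])[O:2][OH:7]>>CCOC(=O)[C@H:4]1[C@H:1](C)[O:7]1.C[C:9]([OH:6])=[O:2]` the bonds to be made are C1-O7, C4-O7 and H7-O6, and the bonds to be broken are O7-H7 and O7-O2. The step drawn here, read from left to right, is an epoxidation of an alkene by a peracid (the Prilezhaev reaction).

What are the two molecules on the left? One is ethyl crotonate, an ethyl ester with a double bond between C1 and C4. C4 bears the ester group and one hydrogen; C1 bears a methyl group and one hydrogen. The methyl group and the ester group stand trans across that double bond as drawn. The other molecule is peracetic acid. Its chain runs from a methyl group to C9, which carries the doubly bonded O6, and on through O2 to O7, which bears H7.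

Which atom passes from the peracid to the alkene? O7 does, and it arrives stripped of H7. It bonds to both C1 and C4, and C1-C4 drops to a single bond. The new ring has three atoms: C1, C4 and O7. C4 now bears the ester group, one hydrogen and O7; C1 bears the methyl group, one hydrogen and O7.

Where does H7 end up? It stands on O6 in the product. O2-C9 rises to a double bond and C9-O6 drops to a single bond, which leaves acetic acid.

What stays as it was? The ethyl group, the carbonyl of the ester and both methyl groups are drawn alike on the two sides.

The geometries come from B3LYP-D3(BJ)/def2-SVP; the barriers, electronic energies in the gas phase, count from the separated molecules. From B3LYP-D3(BJ)/def2-SVP to B3LYP-D3(BJ)/def2-TZVP this step's barrier goes from 14.4 kcal/mol to 16.6 kcal/mol: by +2.2 kcal/mol. The 149 steps of its class computed alike show +1.9 kcal/mol in the median for that change, eight of ten between +0.8 kcal/mol and +3.1 kcal/mol: this step lies inside that span. In eight of ten or more of these steps the class's median, added to the barrier at B3LYP-D3(BJ)/def2-SVP, gave the barrier at B3LYP-D3(BJ)/def2-TZVP to within 1.2 kcal/mol: on a next step of the class computed alike allow for that much. On this step itself 14.4 kcal/mol with the median added gives 16.3 kcal/mol, 0.3 kcal/mol from the 16.6 kcal/mol at B3LYP-D3(BJ)/def2-TZVP: within that allowance.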